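`COC(=O)C[C:4](=[CH2:7])[CH2:6][S:2][C:8]#[N:3]>>COC(=O)C[C:4]([CH2:7][N:3]=[C:8]=[S:2])=[CH2:6]`

`CC(=O)[C:4](=[CH2:7])[CH2:6][S:2][C:8]#[N:3]>>CC(=O)[C:4]([CH2:7][N:3]=[C:8]=[S:2])=[CH2:6]`

Each of the two reactions drawn here, read from left to right, is a [3,3]-sigmatropic rearrangement of an allylic cyanate or thiocyanate to an isocyanate or isothiocyanate.

What stays the same in both reactions is the working part: a three-carbon allyl unit, C6, C4 and C7, with a thiocyanate on its C6 end. C6 is a methylene carrying S2, S2 is bonded to C8, and C8 is joined to N3 by a triple bond. C7 is the terminal methylene of the C4-C7 double bond. In the (methoxycarbonyl)methyl member and the acetyl member alike, N3-C7 forms and S2-C6 breaks, and the reacting atoms form a ring of six atoms at the transition state. C4-C7 drops to a single bond, C6-C4 rises to a double bond, C8-S2 rises to a double bond, and N3-C8 goes from triple to double.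

The one thing changed is the group on C4. C4 neither gains nor loses a bond partner, but it stands next to C6 and C7, the two carbons that do. The (methoxycarbonyl)methyl member has a methylene on C4 that carries a methyl ester. The acetyl member has a ketone carbonyl bonded straight to C4, with a methyl group on that carbonyl. Each product is an isothiocyanate: N3 sits on C7, C8 is double-bonded to both N3 and S2, and C6 is the terminal methylene of the new double bond.

The geometries come from B3LYP-D3(BJ)/def2-SVP for both kinds of energy, the harmonic frequencies from the same level; the two barriers have the same kind of zero: the reactant at its lowest located minimum; two barriers that lie 1.0 kcal/mol or less apart count as too close to call; all barriers here come from one level, B3LYP-D3(BJ)/def2-SVP, in the gas phase; for the free energies every molecule counts as an ideal gas at 1 atm and 298.15 K.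

The (methoxycarbonyl)methyl member comes to a barrier of 19.9 kcal/mol in electronic energy, the acetyl member to one of 19.4 kcal/mol; the gap, 0.5 kcal/mol, is too close to call.

In free energy the barrier is 21.7 kcal/mol for the (methoxycarbonyl)methyl member and 20.1 kcal/mol for the acetyl member; between the two lies a gap of 1.6 kcal/mol, the acetyl member being the lower.

The change from electronic energy to free energy moves the (methoxycarbonyl)methyl member's barrier by +1.8 kcal/mol and the acetyl member's by +0.7 kcal/mol: the gap (the acetyl member's barrier less the (methoxycarbonyl)methyl member's) goes from -0.5 kcal/mol to -1.6 kcal/mol and so moves by 1.1 kcal/mol.

With 206 pairs of 148 reactions of this class counted, a gap moves by 0.4 kcal/mol in the median where a barrier moves by 0.6 kcal/mol (sizes alone), and by 1.1 kcal/mol or less in eight pairs of ten; where the gap is called in electronic energy, in 141 pairs, the order holds in free energy in 125, turns in none and is too close to call in 16; the count takes in this pair too.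

Where a further pair of the class comes in, what the gap is in electronic energy serves as the estimate in free energy, and eight of ten stay within 1.1 kcal/mol of that; a single barrier moves further, though by less than twice as much: 0.6 kcal/mol in the median against 0.4 kcal/mol; these numbers leave aside how near the harmonic treatment comes to the truth.

This pair's own move of the gap, 1.1 kcal/mol, lies within the 1.1 kcal/mol that covers eight cases of ten; and an order that cannot be called in electronic energy is called in free energy: the lower barrier is the acetyl member's.

How often such an estimate holds was counted on some computed cases of the class; for further cases it may hold less often.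

Outside that comparison, on the same geometries, the more reliable ωB97M-V/def2-TZVP gives electronic barriers of 28.7 kcal/mol for the (methoxycarbonyl)methyl member and 27.5 kcal/mol for the acetyl member.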